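Look at what sits around the reacting atoms in `C[CH:4]([CH3:8])[S@@:1](C)=[N:6]C(=O)C(F)F`. Sulfur S1 carries a methyl group and the secondary carbon C4, and it is double-bonded to N6. N6 bears an acyl group that ends in a difluoromethyl group. C4 carries a methyl group of its own and the carbon C8, and C8 holds the hydrogen H8. Written out, the step is `C[CH:4]([CH3:8])[S@@:1](C)=[N:6]C(=O)C(F)F>>C[CH:4]=[CH2:8].C[S:1][NH:6]C(=O)C(F)F`. The step drawn here, read from left to right, is a syn elimination of a sulfilimine over five centres, the nitrogen taking the beta hydrogen, giving an alkene and a sulfenamide. You can read the changes off the drawing: H8-N6 forms, H8-C8 breaks, C4-S1 breaks, S1-N6 drops to a single bond, and C8-C4 rises to a double bond.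

What might you expect from the structures alone? The forecaster reasoned that N6 would act as an internal base, pulling H8 off C8 as C4-S1 gave way. The forecaster pictured all these changes running through one cyclic transition state with no intermediate, so the path should run in one stage. The forecaster expected the difluoromethyl group to make N6 less basic and the proton transfer costlier. It reasoned that the methyl group on C4 would help C4-S1 loosen. The forecaster judged that these effects would balance out in the barrier height. Within the motion the proton shift should lead, with H8 leaving C8 a bit ahead of settling onto N6. The transition state should sit roughly midway between reactant and products.

Now to the calculation. Bond orders are Wiberg bond orders in the IAO basis and charges are IAO charges. The level is B3LYP-D3(BJ)/def2-SVP in the gas phase, the energies are given in electronic energy and a barrier is counted from the minimum at the reactant end of the path, unless something else is named. Take H8-N6, H8-C8 and C4-S1 on the way up: once 25% of the stretch of the path in which the bonds change lies behind, the electronic energy at B3LYP-D3(BJ)/def2-SVP in the gas phase has come to 13.4 kcal/mol above the minimum at the reactant end of the path; H8-N6 measures 1.92 Å (bond order 0.07), H8-C8 measures 1.11 Å (0.87), C4-S1 measures 2.07 Å (0.77).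

Where does the transition state lie? The transition state comes at 64% of the stretch of the path in which the bonds change. What do H8-N6, H8-C8 and C4-S1 look like there? Once 64% of the stretch of the path in which the bonds change lies behind, the electronic energy at B3LYP-D3(BJ)/def2-SVP in the gas phase has come to 21.5 kcal/mol above the minimum at the reactant end of the path; H8-N6 measures 1.45 Å (bond order 0.33), H8-C8 measures 1.26 Å (0.56), C4-S1 measures 2.48 Å (0.41). How do the two bonds to H8 compare at that point? H8-C8 and H8-N6 are about equally far along at the transition state. For C4-S1, C4-S1 is further along than H8-N6 at the transition state. How far along does that make the transition state? The blind forecast that the transition state would be central holds: at the transition state the three forming and breaking bonds stand, on average, at 45% of their change in bond order; under 40% counts as early and over 60% as late, so it is central; the per cent of the stretch measures something else, the place on the way.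

How high is it? The calculation gives a barrier that comes to 34.0 kcal/mol above the minimum at the reactant end of the path, in electronic energy at ωB97M-V/def2-TZVP//B3LYP-D3(BJ)/def2-SVP in the gas phase. The geometry's own level brings a barrier that comes to 21.5 kcal/mol above the minimum at the reactant end of the path, in electronic energy at B3LYP-D3(BJ)/def2-SVP in the gas phase. The blind forecast of 27.0 kcal/mol for the barrier in electronic energy above the minimum at the reactant end of the path at B3LYP-D3(BJ)/def2-SVP in the gas phase was 5.5 kcal/mol too high.

Now the whole stretch: do H8-C8 and H8-N6 change one after the other, or together? The blind forecast that H8-C8 would change before H8-N6 along the path does not hold: along the path H8-C8 and H8-N6 change together. Look at the bonds to H8: H8-C8 reaches half of its change at 66% of the stretch of the path in which the bonds change, and H8-N6 reaches half of its change at 67% of that stretch. For C4-S1, C4-S1 reaches half of its change at 61% of that stretch. So the guess that the proton shift would lead does not hold: C4-S1 gets halfway before either bond to H8.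

Next, the shape of the path as a whole. The blind forecast that the path would run in one stage holds: along the path the bonds change in one stage.

Go on to H8-N6, H8-C8 and C4-S1 on the far side of the saddle point: once 98% of the stretch of the path in which the bonds change lies behind, the electronic energy at B3LYP-D3(BJ)/def2-SVP in the gas phase has come to 0.3 kcal/mol above the minimum at the reactant end of the path; H8-N6 measures 1.03 Å (bond order 0.82), H8-C8 measures 1.94 Å (0.06), C4-S1 measures 2.75 Å (0.07). The point at 98% of that stretch is not the path's end: its energy stands 10.0 kcal/mol above the minimum at the product end of the path. The whole step comes with a -9.7 kcal/mol reaction energy between the minima at the two ends of the path, in electronic energy at B3LYP-D3(BJ)/def2-SVP in the gas phase. A basis as small as def2-SVP describes oxidised sulfur poorly. This step's reaction energy is better taken from ωB97M-V/def2-TZVP, which on the same geometries gives -2.2 kcal/mol.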